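`C[S@:8](=[O:7])[S:9][CH2:3]C1CC1`

The bonds to be made and broken are H3-O7, H3-C3 and S9-S8, in the reaction `C[S@:8](=[O:7])[S:9][CH2:3]C1CC1>>C[S:8][OH:7].C1CC1[CH:3]=[S:9]`. The step drawn here, read from left to right, is a syn elimination of a thiosulfinate over five centres, giving a thiocarbonyl compound and a sulfenic acid. The reactant `C[S@:8](=[O:7])[S:9][CH2:3]C1CC1` has a stereogenic sulfur, S8, which carries a methyl group, the doubly bonded O7 and S9. S9 links S8 to C3, a methylene carbon that bears H3, a second hydrogen and a cyclopropyl ring. Two molecules stand on the product side: the sulfenic acid `C[S:8][OH:7]`, which holds the methyl group, S8, O7 and H3, and the thiocarbonyl compound `[S:9]=[CH:3]C1CC1`, a thioaldehyde, which holds C3, S9, the cyclopropyl ring and one hydrogen on C3. H3 passes from C3 to O7: H3-O7 is the new bond, and H3-C3 is lost. S9-S8 breaks, which places the two sulfur atoms in separate molecules. C3-S9 rises to a double bond, and S8-O7 drops to a single bond. Each reaction energy is taken between the separate, relaxed molecules of the two sides; the geometries come from B3LYP-D3(BJ)/def2-SVP and stay the same at both levels; all energies are electronic energies in the gas phase. The reaction energy of this step is 14.3 kcal/mol at B3LYP-D3(BJ)/def2-SVP, 20.3 kcal/mol at B3LYP-D3(BJ)/def2-TZVP; that is a shift of +6.0 kcal/mol. Among the 96 steps counted for this class, the median shift is +7.0 kcal/mol and eight of ten fall between +5.5 kcal/mol and +8.2 kcal/mol; this step, one of those counted, lies inside that span. As to a further step of the class, add 7.0 kcal/mol to the value at B3LYP-D3(BJ)/def2-SVP, and the result estimates that step's reaction energy at B3LYP-D3(BJ)/def2-TZVP, usually to within 1.5 kcal/mol, as far as that span reaches from the median; such a margin covers the move from one level to the other and says nothing of the error left at the second. Worked on this step, 14.3 kcal/mol plus 7.0 kcal/mol makes 21.3 kcal/mol; the calculation at B3LYP-D3(BJ)/def2-TZVP has 20.3 kcal/mol; the two values lie 1.0 kcal/mol apart, inside the margin; the rule aside, 6.0 kcal/mol separates the value at B3LYP-D3(BJ)/def2-SVP from the value at B3LYP-D3(BJ)/def2-TZVP.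

How often such an estimate holds was counted on some computed cases of the class; for further cases it may hold less often.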